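Compound P, `c1nc[c:3]([NH:4][C:6](=[O:5])[CH2:1]N(C)C)cc1SCC(=O)O[C@@H]1C[C@]([C@H]([C@H](C)[C@]23CC[C@@H](C)[C@@]1([C@@H]3C(CC2)=O)C)O)(C=C)C`, is built on three carbon rings: a five-membered ring bearing a ketone shares one bond with a six-membered ring, and that ring shares two bonds with an eight-membered ring. The eight-membered ring bears a vinyl group, a hydroxyl group and methyl groups, and its ester oxygen leads through a carbonyl, a methylene and a sulfur atom to a pyridine ring. Compound Q, `[NH:13]([C:8]([C:9](=[O:14])[CH3:11])=[O:10])[c:7]1cc2c(nc(s2)NC(=O)c2[nH]c3ccccc3c2)cc1`, has a benzene ring fused to a five-membered ring containing sulfur and nitrogen, and a carboxamide links that five-membered ring to an indole. Each shows a turn about the carbon-nitrogen bond in an N-aryl amide. In both drawings the axis joins a carbonyl carbon to a nitrogen bearing one hydrogen and one aromatic ring carbon. The energies and coordinates were taken from a neural network potential, OrbMol v2. The drawings part at the substituents: C6 carries C1, a methylene with a dimethylamino group, whereas C8 carries C9, a second carbonyl carbon with O14 and methyl C11. The aromatic carbon is C3 of the pyridine in compound P and C7 of the benzene ring in compound Q. OrbMol v2 was fitted to ωB97M-V in def2-TZVPD. Compound P comes first. The side of O5 of compound P is held by C3 at the outset and by H4 at the finish. The scale is gas-phase electronic energy, from the starting form. The turn requires a 15.8 kcal/mol barrier for compound P. Each barrier comes from one starting conformer only. At the outset C6-N4 of compound P is 1.38 Å, at the top 1.45 Å, at the finish 1.38 Å. C3-N4 of compound P turns as well on the way, and the group joined through C6-C1 of compound P turns as well. The step of compound P ends 4.6 kcal/mol above its start. Each molecule has one computed transition state here, and more may exist. Compound Q follows in the same order. At the outset C7 of compound Q stands on the side of O10, and at the finish H13 does. The same treatment yields a 23.6 kcal/mol barrier for compound Q and 16.3 kcal/mol for the reverse step of compound Q. Counted from the start, the final form of compound Q is 7.3 kcal/mol higher. C8-N13 of compound Q moves from 1.35 Å through 1.43 Å at the top to 1.36 Å. The total of the bond angles around N13 of compound Q moves from 360° through about 340° at the top to 360°. The dihedral angle O10-C8-N13-H13 of compound Q goes from about 180° at the outset to 69° at the top and to about 5° at the finish, and the dihedral angle O10-C8-N13-C7 of compound Q is about 0° at the outset, -62° at the top and about -170° at the finish. At the top both groups on N13 of compound Q lean toward O10, one on each face of the carbonyl plane. C9-C8 of compound Q turns as well on the way, and N13-C7 of compound Q turns as well on the way. The contact H13···O14 of compound Q moves from 2.1 Å through 3.5 Å at the top to 3.8 Å. Compound Q has the higher barrier, 7.8 kcal/mol above that of compound P. The pyridine of compound P carries the ester and its carbon rings, while the benzene ring of compound Q carries the fused ring and, through the carboxamide, the indole. The molecules differ in more than the groups next to the axis.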